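`C[Si](C)(C)[N:4]=[N+:8]=[N-:5].COC[CH:6]=[CH2:2]>>COC[C@H:6]1[N:4]([Si](C)(C)C)[N:8]=[N:5][CH2:2]1`

`C[Si](C)(C)[N:4]=[N+:8]=[N-:5].CO[CH:6]=[CH2:2]>>CO[C@@H:6]1[N:4]([Si](C)(C)C)[N:8]=[N:5][CH2:2]1`

Read from left to right, both reactions drawn here are of one class: each is a 1,3-dipolar cycloaddition of an azide to an alkene.

One change separates the two drawings: the group on C6. In the methoxymethyl member C6 carries a methylene that bears the methoxy oxygen; in the methoxy member that methylene is gone and the oxygen is bonded straight to C6. Either way the group stands right on a reacting atom, one that gets a new bond.

Shared partner: trimethylsilyl azide, with silicon on N4 and the nitrogen chain running N4, N8, N5, formal plus on N8 and formal minus on N5. The alkene is methyl allyl ether in the methoxymethyl member and methyl vinyl ether in the methoxy member; in each, the double bond joins C6 to the terminal carbon C2.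

Two bonds form in both reactions: N4-C6 and N5-C2. C6-C2 drops to a single bond, and so does N4-N8. No bond breaks outright.

Products: a triazoline, a five-membered ring of N4, N8, N5, C2 and C6, with a double bond between N8 and N5, the trimethylsilyl group on N4, and C2 as the ring methylene. C6 is the ring carbon holding the varied group, methoxymethyl in one product and methoxy in the other.

For either member a barrier is the height above the separated molecules; every barrier below is an electronic energy in the gas phase; at 1.0 kcal/mol or less a gap counts as too close to call; the geometries come from B3LYP-D3(BJ)/def2-SVP for both levels.

The barriers at M06-2X/def2-TZVP are 24.5 kcal/mol for the methoxymethyl member and 26.0 kcal/mol for the methoxy member: the methoxymethyl member has the lower barrier, by 1.5 kcal/mol.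

At ωB97M-V/def2-TZVP the barrier is 22.1 kcal/mol for the methoxymethyl member and 23.6 kcal/mol for the methoxy member: the two lie 1.5 kcal/mol apart, and the methoxymethyl member has the lower barrier.

Set against M06-2X/def2-TZVP, ωB97M-V/def2-TZVP moves the methoxymethyl member's barrier by -2.4 kcal/mol and the methoxy member's by -2.4 kcal/mol: taken as the methoxy member's barrier less the methoxymethyl member's, the gap is +1.5 kcal/mol before the change and after, the same to the tenth.

Among 490 counted pairs that 505 reactions of the class form, a single barrier moves by a median of 2.3 kcal/mol, the gap of a pair by a median of 0.2 kcal/mol, signs left aside; eight of ten gaps stay within 0.4 kcal/mol; where the gap is called at M06-2X/def2-TZVP, in 271 pairs, the order holds at ωB97M-V/def2-TZVP in 256, turns in none and is too close to call in 15; the count takes in this pair too.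

If a further pair of this class is in question, the gap at ωB97M-V/def2-TZVP is usually found within 0.4 kcal/mol of the gap at M06-2X/def2-TZVP; a single barrier is another matter: its median move, 2.3 kcal/mol, is at least twice the gap's, 0.2 kcal/mol; the 0.4 kcal/mol comes from the spread of the gaps' moves and says nothing of the error of either level.

For this pair the gap's move is 0.0 kcal/mol: within the 0.4 kcal/mol that covers eight cases of ten; the pair's order holds: the methoxymethyl member has the lower barrier at M06-2X/def2-TZVP and at ωB97M-V/def2-TZVP.

How often such an estimate holds was counted on some computed cases of the class; for further cases it may hold less often.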